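`[RhH:1]<-1(<-[C-]#[O+])(<-[CH2:4]=[CH:2]1C[C@H](Nc1ccc(cc1)Cl)c1ccoc1)(<-[C-]#[O+])<-[P](C)(C)c1ccccc1`

A: On both sides of the step the chain stays whole: a carbon carrying a furan ring and an amine nitrogen, and on that nitrogen a chlorophenyl ring. That stereocentre keeps all its groups, and a single methylene links it to C2.

B: Here is the step: `[RhH:1]<-1(<-[C-]#[O+])(<-[CH2:4]=[CH:2]1C[C@H](Nc1ccc(cc1)Cl)c1ccoc1)(<-[C-]#[O+])<-[P](C)(C)c1ccccc1>>[Rh:1](<-[C-]#[O+])(<-[P](C)(C)c1ccccc1)([C@@H:2]([CH3:4])C[C@H](Nc1ccc(cc1)Cl)c1cocc1)<-[C-]#[O+]`. Both geometries and energies were taken from the neural network potential OrbMol v2.

A: What sits on the metal?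

B: In the starting complex Rh1 holds dimethylphenylphosphine and two carbon monoxide ligands. H1 and the alkene complete the set, with the alkene held side-on through C2 and C4. C4 is the terminal carbon, and C2 is the inner one that carries the chain.

A: Which atoms move?

B: As drawn, C4-H1 forms, and Rh1-H1 and Rh1-C4 break. Four atoms take part: Rh1, H1, C4 and C2. Rh1-C2 survives and becomes the bond to the alkyl, while C4 ends as a methyl group on C2. What happens here is an insertion of an alkene into a rhodium-hydrogen bond that gives the branched alkyl.

A: The drawing leaves two things open. Does the alkene start in line with the hydrogen, and how many ligand arrangements were tried?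

B: At the start the alkene lies across the line from Rh1 to H1, so its turn is part of the climb. One arrangement of the ligands was computed.

A: How far does the hydrogen travel?

B: Rh1-H1 moves from 1.56 Å in the starting form to 1.63 Å at the top of the barrier. C4-H1 is 1.61 Å at the top of the barrier and 1.09 Å in the final form.

A: And the metal and the carbons around it?

B: Rh1-C4 reads 2.29 Å at the top of the barrier, and Rh1-C2 is 2.19 Å at the top of the barrier. At the top of the barrier C2-C4 reads 1.41 Å; it is 1.39 Å in the starting form and 1.53 Å in the final form.

A: What do the angles say about the hydrogen's path?

B: The angle C2-Rh1-H1 is 79° at the top of the barrier, and at the top of the barrier the angle Rh1-H1-C4 comes to 90°.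

A: Do the energies come straight from that same source?

B: OrbMol v2 was fitted to ωB97M-V/def2-TZVPD; a small network taught at that level on like steps corrected the electronic energies.

A: What does the climb cost?

B: The measure is gas-phase electronic energy, from the first minimum. The step costs a 13.2 kcal/mol barrier. The path was traced from a single starting conformer.

A: Where does the step end up?

B: The second minimum sits 9.2 kcal/mol below the first. That leaves 22.4 kcal/mol for the reverse step.

A: Is anything missing from these energies?

B: Zero-point energy is not part of the electronic energies, while a hydrogen moves in this step.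

A: And the rest of the cycle?

B: The other steps of the cycle were not computed.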